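`C/[CH:3]=[CH:4]/[CH:1]=[CH2:2].C=CC(=O)[CH:9]=[CH2:5]`

The one place I change in this series is the group on C3 of the diene, and the groups I try there are methyl, chloro, methoxy, nitro, bromo, trifluoromethyl, fluoro and methylthio. The partner stays the same every time: `C=CC(=O)[CH:9]=[CH2:5]`, a ketone with a vinyl arm on each side of the carbonyl. The two arms are drawn alike, and the reacting arm is the one labelled C5 and C9. Written out for the methyl case, the whole reaction is `C/[CH:3]=[CH:4]/[CH:1]=[CH2:2].C=CC(=O)[CH:9]=[CH2:5]>>C=CC(=O)[C@H:9]1[C@@H:3](C)[CH:4]=[CH:1][CH2:2][CH2:5]1`.

All eight members make the same connections. Two bonds form: C2-C5, joining the unsubstituted end of the diene to the terminal carbon of the vinyl arm, and C3-C9, joining the substituted end of the diene to the inner carbon of that arm. At the transition state the reacting atoms form a ring of six atoms. In the same step C1-C4 rises to a double bond, C2-C1 drops to a single bond, C4-C3 drops to a single bond, and C5-C9 drops to a single bond. The product is a six-membered ring with one double bond, and its two neighbouring ring carbons C3 and C9 carry the tested group and the ketone.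

The tested group therefore sits directly on a reacting atom, while C2 at the other end of the diene carries two hydrogens in every member. Sorting by the atom that joins the group to C3 gives a few sets. Carbon does this in the methyl diene `[CH2:2]=[CH:1]/[CH:4]=[CH:3]/C` and the trifluoromethyl diene `[CH2:2]=[CH:1]/[CH:4]=[CH:3]/C(F)(F)F`. Oxygen does it in the methoxy diene `[CH2:2]=[CH:1]/[CH:4]=[CH:3]/OC`, sulfur in the methylthio diene `[CH2:2]=[CH:1]/[CH:4]=[CH:3]/SC`, and nitrogen in the nitro diene `[CH2:2]=[CH:1]/[CH:4]=[CH:3]/[N+](=O)[O-]`. A halogen stands on C3 in `C=C/C=C/F`, `C=C/C=C/Cl` and `C=C/C=C/Br`.

How high is the climb to the transition state for each group, and what else changes from member to member along with it? One note on the energies comes first: barriers are counted from the separated molecules; unless something else is named they are given in electronic energy, in the gas phase, at ωB97M-V/def2-TZVP//B3LYP-D3(BJ)/def2-SVP.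

Take the methyl and chloro dienes, where, in the calculation, the barrier in electronic energy above the separated molecules at ωB97M-V/def2-TZVP//B3LYP-D3(BJ)/def2-SVP in the gas phase for the methyl member, 14.1 kcal/mol, and that for the chloro member, 14.3 kcal/mol, are about the same. For a second pair, the barrier in electronic energy above the separated molecules at ωB97M-V/def2-TZVP//B3LYP-D3(BJ)/def2-SVP in the gas phase for the bromo member, 14.3 kcal/mol, and that for the trifluoromethyl member, 14.3 kcal/mol, are about the same. Now the methoxy and nitro dienes, where the barrier in electronic energy above the separated molecules at ωB97M-V/def2-TZVP//B3LYP-D3(BJ)/def2-SVP in the gas phase for the methoxy member, 12.7 kcal/mol, and that for the nitro member, 13.1 kcal/mol, are about the same. Then come the fluoro and methylthio dienes, where the barrier in electronic energy above the separated molecules at ωB97M-V/def2-TZVP//B3LYP-D3(BJ)/def2-SVP in the gas phase for the methylthio member, 10.8 kcal/mol, is lower than that for the fluoro member, 14.3 kcal/mol. Over all eight members the calculation spans a range of 3.5 kcal/mol between the lowest and the highest value of the barrier in electronic energy above the separated molecules at ωB97M-V/def2-TZVP//B3LYP-D3(BJ)/def2-SVP in the gas phase in the series.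

Next, the bonds themselves. Two new bonds are on the way at the transition state, and I want to see which of them has come further. A note on terms: by bond order is meant the Wiberg bond order in the IAO basis, by charge the IAO charge, at B3LYP-D3(BJ)/def2-SVP. The transition state is early in all eight members. At the transition state of the methyl member, C2-C5 is further along than C3-C9. How far have the two bonds come with sulfur on C3? C2-C5 stands at 49% of its change in bond order at the transition state of the methylthio member, and C3-C9 stands at 14% of its change in bond order. And with the trifluoromethyl group? C2-C5 stands at 47% of its change in bond order at the transition state of the trifluoromethyl member, and C3-C9 stands at 22% of its change in bond order. And with the methoxy group? C2-C5 stands at 49% of its change in bond order at the transition state of the methoxy member, and C3-C9 stands at 13% of its change in bond order.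

C3 bears the group and also takes up a new bond, and that makes its charge the next thing to read. In rising order of the charge on C3 at the transition state: the methylthio member, -0.24 e; the bromo member, -0.20 e, and the trifluoromethyl member, -0.19 e, about the same; the chloro member, -0.14 e; the nitro member, -0.10 e, and the methyl member, -0.09 e, about the same; the methoxy member, 0.10 e; the fluoro member, 0.17 e. Does the charge on C3 go along with the barrier?

Among the eight members, in nine of the sixteen pairs that differ in both, the lower barrier in electronic energy above the separated molecules at ωB97M-V/def2-TZVP//B3LYP-D3(BJ)/def2-SVP in the gas phase goes with the more negative charge on C3 at the transition state, in the other seven with the more positive: the two do not go one way together.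

Now the reaction energies. The calculation has a reaction energy for the methyl member of -44.7 kcal/mol in electronic energy between the separate, relaxed molecules of the two sides at ωB97M-V/def2-TZVP//B3LYP-D3(BJ)/def2-SVP in the gas phase, beside a reaction energy for the chloro member of -47.1 kcal/mol in electronic energy between the separate, relaxed molecules of the two sides at ωB97M-V/def2-TZVP//B3LYP-D3(BJ)/def2-SVP in the gas phase. Next stand a reaction energy for the bromo member of -48.2 kcal/mol in electronic energy between the separate, relaxed molecules of the two sides at ωB97M-V/def2-TZVP//B3LYP-D3(BJ)/def2-SVP in the gas phase and a reaction energy for the trifluoromethyl member of -45.6 kcal/mol in electronic energy between the separate, relaxed molecules of the two sides at ωB97M-V/def2-TZVP//B3LYP-D3(BJ)/def2-SVP in the gas phase. The two after those are a reaction energy for the methoxy member of -41.6 kcal/mol in electronic energy between the separate, relaxed molecules of the two sides at ωB97M-V/def2-TZVP//B3LYP-D3(BJ)/def2-SVP in the gas phase and a reaction energy for the nitro member of -46.8 kcal/mol in electronic energy between the separate, relaxed molecules of the two sides at ωB97M-V/def2-TZVP//B3LYP-D3(BJ)/def2-SVP in the gas phase. With them come a reaction energy for the fluoro member of -46.3 kcal/mol in electronic energy between the separate, relaxed molecules of the two sides at ωB97M-V/def2-TZVP//B3LYP-D3(BJ)/def2-SVP in the gas phase and a reaction energy for the methylthio member of -45.2 kcal/mol in electronic energy between the separate, relaxed molecules of the two sides at ωB97M-V/def2-TZVP//B3LYP-D3(BJ)/def2-SVP in the gas phase. Does the reaction energy go along with the barrier here?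

Among the eight members, in ten of the twelve pairs that differ in both, the lower barrier in electronic energy above the separated molecules at ωB97M-V/def2-TZVP//B3LYP-D3(BJ)/def2-SVP in the gas phase goes with the higher reaction energy between the separate, relaxed molecules of the two sides, in the other two with the lower; in four further pairs the barrier differs though the reaction energy does not.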